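Start with what hangs on the four-membered ring of `CO[C@@H:6]1[C:7](=O)[CH:8]=[C:4]1CC(C)C`. C7 is the carbonyl carbon. Next to it stands C6, which carries a methoxy group and one hydrogen. C8 bears one hydrogen and is double-bonded to C4. C4 carries the isobutyl group and closes the ring back to C6. The second drawing, `CO[C@H:6]1[C:7](=O)[CH:8]=[C:4]1CC(C)C`, differs only in the handedness at C6. The two are mirror images, and either enantiomer can take either of the paths that follow.

Both paths change the same bonds: `CO[C@@H:6]1[C:7](=O)[CH:8]=[C:4]1CC(C)C>>CO/[CH:6]=[C:4](/CC(C)C)[CH:8]=[C:7]=O`. C7-C6 breaks, C4-C6 rises to a double bond, C8-C4 drops to a single bond and C7-C8 rises to a double bond. The ring is gone, and C7 keeps its oxygen at one end of an open chain. The fork lies in the geometry of the new double bond. The Z-alkene path ends in `CO/[CH:6]=[C:4](\[CH:8]=[C:7]=O)CC(C)C`, with the methoxy group on the same side of C4-C6 as C8. The E-alkene path ends in `CO/[CH:6]=[C:4](/[CH:8]=[C:7]=O)CC(C)C`, with the methoxy group across from C8 and on the same side as the isobutyl group.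

The forecaster pictured the two paths as the two senses of rotation at C6 in one ring opening. The forecaster reasoned that the methoxy group would turn outward on the way to the E-alkene and inward on the way to the Z-alkene. The forecaster argued that an inward turn would push the oxygen lone pairs against the filled, breaking bond. The forecaster reasoned that an outward turn would keep those lone pairs clear and let them mix with the empty part of the new pi system. The forecaster thought that inward rotation would also bring the methoxy group up against C8 and its hydrogen. The forecaster expected that the E-alkene path would have the lower barrier. It also guessed a figure for the gap.

What follows is electronic energy at ωB97M-V/def2-TZVP on geometries from B3LYP-D3(BJ)/def2-SVP in the gas phase wherever nothing else is named, with each barrier counted from the reactant at its lowest located minimum. On the two barriers, the blind forecast that the E-alkene path would have the lower barrier holds: the barrier in electronic energy above the reactant at its lowest located minimum at ωB97M-V/def2-TZVP//B3LYP-D3(BJ)/def2-SVP in the gas phase on the Z-alkene path, 38.9 kcal/mol, is higher than that on the E-alkene path, 25.3 kcal/mol. The blind forecast of 6.0 kcal/mol for the gap by which the E-alkene path would lie below the other, both barriers taken in electronic energy above the reactant at its lowest located minimum at ωB97M-V/def2-TZVP//B3LYP-D3(BJ)/def2-SVP in the gas phase, came out 7.6 kcal/mol too small.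

Set side by side in the calculation, the barrier in electronic energy above the reactant at its lowest located minimum at ωB97M-V/def2-TZVP//B3LYP-D3(BJ)/def2-SVP in the gas phase of the Z-alkene path lies 13.6 kcal/mol above that of the E-alkene path. The E-alkene path is favoured over the Z-alkene path, of the paths computed.

Where on the road from ring to open chain does each saddle point stand? The transition state is central in both paths. The next things to look at are the breaking bond and the two carbons at its ends. The bond orders are of Wiberg's kind, in the IAO basis and the charges are IAO charges, at B3LYP-D3(BJ)/def2-SVP. Looking at that bond and those carbons, the two paths are about the same in the C7-C6 distance, the charge on C7 and the charge on C6, all at the transition state.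

The same two saddle points also carry a second pair of barriers, and here the barrier in electronic energy above the reactant at its lowest located minimum at B3LYP-D3(BJ)/def2-SVP in the gas phase on the Z-alkene path, 35.4 kcal/mol, is higher than that on the E-alkene path, 22.2 kcal/mol. Last come the two open chains themselves, where the reaction energy in electronic energy between the separate, relaxed molecules of the two sides at ωB97M-V/def2-TZVP//B3LYP-D3(BJ)/def2-SVP in the gas phase on the E-alkene path, -0.3 kcal/mol, is higher than that on the Z-alkene path, -2.3 kcal/mol.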